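`COC(OC)[C@H:7]1[CH2:9][C:3](C(F)(F)F)=[N:4]1>>COC(OC)/[CH:7]=[N:4]/[C:3](C(F)(F)F)=[CH2:9]`

`CCC(=O)[C@H:7]1[CH2:9][C:3](C(F)(F)F)=[N:4]1>>CCC(=O)/[CH:7]=[N:4]/[C:3](C(F)(F)F)=[CH2:9]`

One class holds both reactions shown: taken from left to right as drawn, either one is a four-electron ring opening of a 1-azetine.

Same in both: the left-hand side is a four-membered ring of three carbons and one nitrogen, and the right-hand side is an open chain with no ring. Going round the ring: C7, C9, C3, N4, with N4 bonded back to C7. C3 holds the trifluoromethyl group and the double bond to N4, C9 is the ring methylene, and C7 is a stereocentre with one hydrogen and the varied group. From left to right, C9-C7 breaks. N4-C7 rises to a double bond, C9-C3 rises to a double bond, and C3-N4 drops to a single bond. So the chain on the right runs from a methylene end, C9, double to C3, single to N4, double to C7, and the stereocentre is gone.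

The changed group: in the dimethoxymethyl member, C7 carries a carbon with two methoxy groups and a hydrogen; in the propanoyl member, C7 carries a carbonyl carbon with an ethyl group. In both members and on both sides, the group sits directly on C7, an atom whose bonds change: on the left a ring carbon between N4 and C9, on the right the chain end of the N4-C7 double bond.

One definition serves both members: right-hand side less left-hand side, taken between the reactant and the product, each at its lowest located minimum; reactants and products keep their gas-phase structures, and the solvent model is applied to these in a single-point calculation; lower means more negative or less positive, and a lower member is named only where the two differ by more than 1.0 kcal/mol; the level B3LYP-D3(BJ)/def2-SVP and electronic energy are common to the four reaction energies.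

Taken in the gas phase, the reaction energy is -5.3 kcal/mol in the dimethoxymethyl member's case and -10.0 kcal/mol in the propanoyl member's, so that the propanoyl member lies 4.7 kcal/mol lower.

In a conductor-like polarizable continuum model of acetonitrile the dimethoxymethyl member shows a reaction energy of -5.2 kcal/mol, the propanoyl member one of -8.6 kcal/mol: the propanoyl member is lower in reaction energy by 3.4 kcal/mol.

The difference, the propanoyl member's reaction energy less the dimethoxymethyl member's, is itself a reaction energy: that of a formal exchange, the propanoyl member's reaction run forwards and the dimethoxymethyl member's run backwards.

Putting the conductor-like model of acetonitrile in place of the gas phase shifts the dimethoxymethyl member's reaction energy by +0.1 kcal/mol and the propanoyl member's by +1.4 kcal/mol; the difference was -4.7 kcal/mol and becomes -3.4 kcal/mol: a change of 1.3 kcal/mol.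

The count for this class covers 313 pairs built from 264 reactions: the median sizes are 0.9 kcal/mol for the shift of a reaction energy and 0.4 kcal/mol for the change of a difference; in eight pairs out of ten the change stays at 0.8 kcal/mol or less; a lower member is named in the gas phase in 232 pairs; in the conductor-like model of acetonitrile that member stays lower in 218, gives way in none, and the call is too close in 14; that count includes this pair.

On a further pair from this class, estimate the difference in the conductor-like model of acetonitrile by the one in the gas phase; eight times out of ten the two lie within 0.8 kcal/mol; the lower member stays the lower in 218 of 232 pairs that can be ranked; one reaction energy alone shifts by 0.9 kcal/mol in the median, at least double the 0.4 kcal/mol of a difference; agreement between the two settings is counted; the accuracy of the continuum model is a separate matter.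

This pair's own difference changes by 1.3 kcal/mol between the two settings, outside the rule's 0.8 kcal/mol; in the gas phase as in the conductor-like model of acetonitrile, the lower reaction energy belongs to the propanoyl member.

How often such an estimate holds was counted on some computed cases of the class; for further cases it may hold less often.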